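Bonds to make in `C=C/[CH:2]=[N+:8](/C)[CH2-:3].C[C:9]#[CH:7]>>C=C[C@@H:2]1[N:8](C)[CH2:3][CH:7]=[C:9]1C`: C2-C9 and C3-C7, two new carbon-carbon bonds. The step drawn here, read from left to right, is a 1,3-dipolar cycloaddition of an azomethine ylide to an alkyne. The ylide has three reacting-core atoms in a row: C2, N8, C3. C2 is a methine carbon, double-bonded to N8, and it carries a vinyl group, whose own double bond stays as it is from one side of the drawing to the other. N8 has the formal plus charge and a methyl group. C3 is a methylene end with the formal minus charge, singly bonded to N8. So the two formal charges sit on neighbouring atoms, and the molecule as a whole is neutral. The alkyne is propyne: C7 is the terminal carbon with its hydrogen, C9 the internal carbon with the methyl group, and C9-C7 is the triple bond. Pairing as drawn: C2 goes to the methyl-bearing C9, and C3 goes to the hydrogen-bearing C7. Nothing breaks outright in this step. C2-N8 drops to a single bond, and C9-C7 drops to a double bond. What is new in the product is a five-membered ring of C2, N8, C3, C7 and C9, with its one ring double bond between C7 and C9. The formal charges are gone, and N8 is a neutral tertiary amine nitrogen. C2 now bears the vinyl group and one hydrogen and is a stereocentre as drawn, C3 is a ring methylene, and C7 and C9 keep their hydrogen and methyl group.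

The geometries come from B3LYP-D3(BJ)/def2-SVP; the barriers, electronic energies in the gas phase, count from the complex of the two partners. Counted from the separated molecules this step's barrier at B3LYP-D3(BJ)/def2-SVP is negative, -0.2 kcal/mol: the two first bind to a complex 6.2 kcal/mol below them, and the saddle point still lies below where they started; so the barriers here count from that complex. The depth of the complex is no sharp number here: in a double-zeta basis close partners borrow each other's basis functions, and that lowers both the complex and the transition state by a few kcal/mol against the separated molecules. 6.0 kcal/mol at B3LYP-D3(BJ)/def2-SVP, 7.7 kcal/mol at ωB97M-V/def2-TZVP: this step's barrier moves by +1.7 kcal/mol between the two. That move has a median of +1.1 kcal/mol in its class (137 steps computed alike) and runs from 0.0 kcal/mol to +1.7 kcal/mol in eight of ten: this step lies at the upper edge of that span. For a next step of this class computed alike: add the class's median to the barrier at B3LYP-D3(BJ)/def2-SVP and allow for 1.1 kcal/mol: in eight of ten or more of these steps the sum lay that near the barrier at ωB97M-V/def2-TZVP. For this step too the sum came within the allowance: 7.1 kcal/mol, 0.6 kcal/mol from its barrier at ωB97M-V/def2-TZVP; taken as it is, the barrier at B3LYP-D3(BJ)/def2-SVP misses that at ωB97M-V/def2-TZVP by 1.7 kcal/mol; this step is one of the 137 steps counted.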